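In the imine `C/[N:1]=[CH:2]/c1cc(F)cc(F)c1`, a methyl group sits on N1, and C2 carries one hydrogen and a phenyl ring with fluorines at both positions meta to C2; in the amine borane `[BH3-:8][NH3+:5]`, N5 carries three hydrogens and a formal positive charge, and B8 carries three hydrogens and a formal negative charge. The reaction as drawn is `[BH3-:8][NH3+:5].C/[N:1]=[CH:2]/c1cc(F)cc(F)c1>>[BH2:8][NH2:5].C[NH:1][CH2:2]c1cc(F)cc(F)c1`. As drawn, from left to right, this step is a transfer of two hydrogens from an amine borane to an imine. H5 passes from N5 to N1: H5-N5 breaks and H5-N1 forms. H8 passes from B8 to C2: B8-H8 breaks and H8-C2 forms. On the imine side, C2-N1 drops to a single bond, and the product `C[NH:1][CH2:2]c1cc(F)cc(F)c1` is an amine in which N1 bears the methyl group, the former H5 and C2, while C2 bears the ring, its original hydrogen and the former H8. On the other side, the product `[BH2:8][NH2:5]` has B8 and N5 bonded to each other, each with two hydrogens, and both atoms are drawn neutral. A solvent model enters by single points alone, on the geometries optimised in the gas phase; as its zero a barrier has the separated molecules; every barrier here is an electronic energy at B3LYP-D3(BJ)/def2-SVP. This step has a barrier of 6.9 kcal/mol in the gas phase and one of 12.2 kcal/mol in a conductor-like polarizable continuum model of toluene; the shift with the change of medium is +5.3 kcal/mol. With 117 steps of this class counted, a median shift of +5.2 kcal/mol is found, and a span of +3.7 kcal/mol to +6.1 kcal/mol for eight of ten; this step, itself counted, lies within that span. When a further step of the class is taken up, add 5.2 kcal/mol to the value in the gas phase, and the result estimates that step's barrier in the conductor-like model of toluene, the margin being 1.5 kcal/mol, the farthest that the span runs from its median; the margin is as wide as the shift scatters in the class and says nothing of a model's accuracy. Carried out on this step, the rule gives 6.9 kcal/mol plus 5.2 kcal/mol, that is 12.1 kcal/mol; the barrier computed in the conductor-like model of toluene is 12.2 kcal/mol, and that leaves 0.1 kcal/mol, inside the margin; had nothing been added, 5.3 kcal/mol would lie between the two. B3LYP-D3(BJ)/def2-SVP puts this step's gas-phase barrier too low: on the same geometries ωB97M-V/def2-TZVP gives 14.0 kcal/mol.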